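The structure to be examined is `c1c(cc2c(cc(C([NH:4][CH:6]3[CH2:7][CH2:3][O:2][CH2:1][CH2:5]3)=O)[nH]2)c1C)C`. Start at the benzene ring of the indole, which carries two methyl groups, and cross the fused five-membered ring, whose ring nitrogen bears a hydrogen. The carbon beside that nitrogen holds a carbonyl group, and the carbonyl carbon is bonded to the amide nitrogen N4. N4 is bonded to C6, a member of a saturated six-membered ring that runs C6-C5-C1-O2-C3-C7 and closes back on C6. C5 and C7 flank C6, C1 and C3 flank O2, and O2 lies across the ring from C6.

The motion is a tetrahydropyran ring moving out of its chair. The indole and the amide ride on C6 as one substituent. Both energies and geometries were produced by OrbMol v2, which is a neural network potential. The drawing leaves these matters open. How does N4 stand on C6 in the starting chair? What shape does the ring reach at the end of the path? How deep is the pucker at each point? What does the passage cost in energy?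

N4 on C6 is axial in the starting chair. The path starts from this chair, which need not be the lower one. The ring starts as a chair and ends as a twist-boat. The potential imitates ωB97M-V in def2-TZVPD. In the chair the ring's puckering amplitude is 0.56 Å, at the top 0.57 Å, in the twist-boat 0.78 Å.

The measure is gas-phase electronic energy, from the first minimum. From the chair, the path crosses a barrier of 9.6 kcal/mol. The barrier rests on one starting conformer. Counted from the start, the final form is 3.4 kcal/mol higher. The twist-boat then faces a barrier of 6.2 kcal/mol for the way back. Other ways out of this chair, and the other chair, were not computed.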